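`C=C(C)[N@@H+:5]([O-:9])[CH3:1]`

As drawn, N5 carries four different groups: a hydrogen, the methyl carbon C1, the oxygen O9 and an isopropenyl group, attached through the alkene carbon that also bears a methyl group and a double bond to a terminal methylene. The step in labelled structures is `C=C(C)[N@@H+:5]([O-:9])[CH3:1]>>C=C(C)[NH:5][O:9][CH3:1]`. A class here gathers steps in which the same bonds change; in this step a carbon-oxygen bond forms and a carbon-nitrogen bond breaks; its fellow members are steps that start from one molecule, from a public data set, recomputed here. The sorting looks at the changing bonds and at which of them share an atom, at nothing beyond in the molecule; the members hold up to 10 non-hydrogen atoms. The reactant has two adjacent formal charges, plus on N5 and minus on O9, and the molecule is neutral overall. O9 is a terminal oxygen, singly bonded to N5 and to nothing else. C1 has three hydrogens and its single bond to N5. The drawing also fixes the configuration at N5. C1-N5 breaks and C1-O9 forms, which carries the methyl group from N5 onto the neighbouring O9, an atom already bonded to N5. In the product the formal charges are gone from N5 and O9, and the new C1-O9 bond makes a methoxy group on N5, which now bears three groups. Both barriers are electronic energies in the gas phase, counted from the minimum at the reactant end of the path, on geometries from B3LYP-D3(BJ)/def2-SVP. 53.7 kcal/mol at B3LYP-D3(BJ)/def2-SVP, 56.2 kcal/mol at ωB97M-V/def2-TZVP: this step's barrier moves by +2.5 kcal/mol between the two. For that change the class's median is +0.6 kcal/mol over 145 steps computed alike; eight of ten lie between -2.4 kcal/mol and +2.8 kcal/mol; this step lies inside that span. A median move of +0.6 kcal/mol is less than the scatter around it: the allowance counts for more than the median; what carries over to a next step computed alike is the barrier at B3LYP-D3(BJ)/def2-SVP plus the class's median, with an allowance of 3.0 kcal/mol, as an estimate of the barrier at ωB97M-V/def2-TZVP: it held in eight of ten or more of these steps. Taken as it is, this step's barrier at B3LYP-D3(BJ)/def2-SVP misses the one at ωB97M-V/def2-TZVP by 2.5 kcal/mol; the class's median added gives a sum of 54.3 kcal/mol, 1.9 kcal/mol away: within the allowance. The 145 steps counted include this step.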